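Bonds to make and break in `FC(F)(F)O[c:1]1ccc[c:8]([O:5][CH2:7][CH:3]=[CH2:2])[cH:10]1>>FC(F)(F)O[C:1]1=CC=C[C:8](=[O:5])[C@H:10]1[CH2:2][CH:3]=[CH2:7]`: C10-C2 is the new bond, and O5-C7 breaks. One bond forms, one breaks, and the other changes are changes of bond order. This is a Claisen rearrangement of an allyl aryl ether.

Reading the reactant atom by atom: the benzene ring carries two substituents in a meta relationship, the trifluoromethoxy group on C1 and the allyloxy group on C8, with C10 the ring CH between them. From C8 the chain runs O5, C7, C3, C2, with C7 the methylene on oxygen and C3-C2 the double bond at the end of the chain. C8 has two ring neighbours that carry hydrogen, C10 and an unlabelled CH. In this step the chain reaches C10, the one that also touches C1.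

The chain attaches through C2, its terminal alkene carbon, while C7 lets go of oxygen. So the allyl unit turns round: in the reactant C7 is the carbon on oxygen, and in the product C2 is the carbon on the ring, with C7 now the terminal methylene. C3 stays bonded to both. C7-C3 rises to a double bond and C3-C2 drops to a single bond.

On the ring side, C8-O5 rises to a double bond, a ketone carbonyl. C10-C8 and C1-C10 drop to single bonds. C10 ends up with four single bonds, to C1, C8, C2 and its hydrogen, and the product draws it as a stereocentre. The ring stays six-membered as drawn, but it is no longer a benzene ring: it holds two carbon-carbon double bonds beside the carbonyl on C8, a cyclohexadienone. C1 keeps its trifluoromethoxy group.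

At the saddle point the reacting atoms form a six-membered ring, C10, C2, C3, C7, O5, C8, in a boat. C1 stands outside that ring, and C1-C10 is the one changing bond that lies outside it.

Each number in a solvent rests on single points at the gas-phase geometries, in electronic energy at B3LYP-D3(BJ)/def2-SVP, and is set against the gas phase; the barrier is counted from the minimum at the reactant end of the path; up to 0.5 kcal/mol counts as about the same. The calculation finds a barrier of 36.5 kcal/mol in the gas phase. The conductor-like model lowers the barrier by 1.6 kcal/mol in acetonitrile and lowers it by 0.8 kcal/mol in toluene. SMD lowers the barrier by 1.1 kcal/mol in acetonitrile and lowers it by 0.5 kcal/mol in toluene: the second counts as about the same as in the gas phase. The conductor-like model and SMD lie within 0.5 kcal/mol of each other in the barrier, for each solvent. Charges are IAO charges. The labelled atoms are the ring carbons C1, C8 and C10, the ether oxygen O5 and the allyl carbons C7, C3 and C2: C10-C2 forms, O5-C7 breaks, C8-O5 and C7-C3 rise to double bonds, and C10-C8, C3-C2 and C1-C10 drop to single bonds. The labelled atoms bear 0.19 e more charge, whatever its sign, at the transition state than at the reactant end of the path. Of every 100 of the 2,962 steps computed alike whose labelled atoms bear over 0.10 e more charge, signs aside, at the transition state, acetonitrile in the conductor-like model lowers the barrier in 71, leaves it about the same in 20 and raises it in 9: this step is one of the 71 with the lower barrier; in SMD acetonitrile lowers this step's barrier.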